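`C[C:9](=[O:10])[C:1](c1ccccn1)=[C:2]=[O:6].C[C:8]#[CH:4]`

Both reactions start from the same ketene, `C[C:9](=[O:10])[C:1](=[C:2]=[O:6])c1ccccn1`. Its C1 bears a pyridyl ring and an acetyl group, whose carbonyl oxygen is O10, and C1 is doubly bonded to the ketene carbon C2. The partner is a terminal alkyne in each case: C4 carries hydrogen and C8 carries the group that varies, a methyl group in `[CH:4]#[C:8]C` and a methoxy group in `[CH:4]#[C:8]OC`. Two bonds form, O10-C8 and C2-C4, and a six-membered ring closes through O10, C9, C1, C2, C4 and C8. The varied group therefore sits directly on an atom that gains a bond, and nothing else differs between the two reactions.

The forecaster reasoned that the ketene would act as an electron-poor diene running from O10 to C2. It reasoned that C2-C4 would run ahead of O10-C8 and leave positive charge developing on C8. The forecaster expected the lone pair of a methoxy group to stabilise that charge directly, and it expected a methyl group to give only weak donation. The forecaster concluded that the methoxy member would have the lower barrier, and it expected a gap of a definite size between the two.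

For the energies that come next, barriers are counted from the separated molecules; unless something else is named they are given in electronic energy, in the gas phase, at ωB97M-V/def2-TZVP//B3LYP-D3(BJ)/def2-SVP. The blind forecast that the methoxy member would have the lower barrier holds: the barrier in electronic energy above the separated molecules at ωB97M-V/def2-TZVP//B3LYP-D3(BJ)/def2-SVP in the gas phase for the methoxy member, 14.1 kcal/mol, is lower than that for the methyl member, 23.3 kcal/mol. As to the size of the separation, the blind forecast of 7.0 kcal/mol for the gap by which the methoxy member would lie below the other, both barriers taken in electronic energy above the separated molecules at ωB97M-V/def2-TZVP//B3LYP-D3(BJ)/def2-SVP in the gas phase, came out 2.2 kcal/mol too small. Read from one member to the other, the barrier in electronic energy above the separated molecules at ωB97M-V/def2-TZVP//B3LYP-D3(BJ)/def2-SVP in the gas phase of the methyl member lies 9.2 kcal/mol above that of the methoxy member.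

Attention now turns to the transition states, where the bond orders are of Wiberg's kind, in the IAO basis and the charges are IAO charges, at B3LYP-D3(BJ)/def2-SVP. The varied group stands on C8. The next bond to ask about is O10-C8, set against its partner C2-C4. At the transition state of the methoxy member, O10-C8 is less advanced than C2-C4, and at the transition state of the methyl member, C2-C4 is further along than O10-C8. How far have the two forming bonds come overall? The mean share of their change in bond order that the two forming bonds have made at the transition state of the methoxy member, 14%, is smaller than that at the transition state of the methyl member, 23%, and the transition state is early in both members. How evenly do they change? The synchronicity at the transition state of the methyl member, 0.38, is larger than that at the transition state of the methoxy member, 0.15. Where does the step end? The reaction energy in electronic energy between the separate, relaxed molecules of the two sides at ωB97M-V/def2-TZVP//B3LYP-D3(BJ)/def2-SVP in the gas phase for the methoxy member, -69.7 kcal/mol, is lower than that for the methyl member, -56.5 kcal/mol.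

On the ketene side of the new ring, the two members are about the same in the charge on O10 and the charge on C2, all at the transition state. The two alkyne carbons differ, beginning with the atom that carries the group: the charge on C8 at the transition state of the methoxy member, 0.27 e, is more positive than that at the transition state of the methyl member, 0.15 e. At its neighbour, the charge on C4 at the transition state of the methyl member, -0.25 e, is more positive than that at the transition state of the methoxy member, -0.32 e. Does the charge on C4 at the transition state go along with the barrier in this pair?

In this pair the lower barrier in electronic energy above the separated molecules at ωB97M-V/def2-TZVP//B3LYP-D3(BJ)/def2-SVP in the gas phase goes with the more negative charge on C4 at the transition state.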